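`O=S(=O)(c1ccccc1)[C:5]([CH:7]=[CH2:9])=[CH2:4].FC[CH:6]=[O:1]`

Six atoms make up the ring in which the bonds change: C4, C5, C7 and C9 of the diene `O=S(=O)(c1ccccc1)[C:5]([CH:7]=[CH2:9])=[CH2:4]`, and C6 and O1 of the aldehyde `FC[CH:6]=[O:1]`. The phenylsulfonyl group stands on C5, and the fluoromethyl group stands on C6. The two ends of the diene are C4 and C9, and the carbonyl group brings C6 and O1 to them. Which end of the diene meets which atom of the carbonyl group?

One answer pairs C9 with C6 and C4 with O1. This is the para pairing: `O=S(=O)(c1ccccc1)[C:5]([CH:7]=[CH2:9])=[CH2:4].FC[CH:6]=[O:1]>>O=S(=O)(c1ccccc1)[C:5]1=[CH:7][CH2:9][C@@H:6](CF)[O:1][CH2:4]1`. C9-C6 and C4-O1 form. C7-C5 rises to a double bond. C9-C7 drops to a single bond, C5-C4 drops to a single bond, and C6-O1 drops to a single bond.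

The other answer pairs C4 with C6 and C9 with O1. This is the meta pairing: `O=S(=O)(c1ccccc1)[C:5]([CH:7]=[CH2:9])=[CH2:4].FC[CH:6]=[O:1]>>O=S(=O)(c1ccccc1)[C:5]1=[CH:7][CH2:9][O:1][C@@H:6](CF)[CH2:4]1`. Here the ring closes through C4-C6 and C9-O1, and in the product O1 is bonded to C9.

Each pairing goes by two names, endo and exo, and the drawn products of each pair are mirror images, though the hand drawn is arbitrary and each path gives both enantiomers: `O=S(=O)(C1=CC[C@@H](CF)OC1)c1ccccc1` and `O=S(=O)(C1=CC[C@H](CF)OC1)c1ccccc1` on the para side, `O=S(=O)(C1=CCO[C@@H](CF)C1)c1ccccc1` and `O=S(=O)(C1=CCO[C@H](CF)C1)c1ccccc1` on the meta side. Four paths thus start from the same two molecules. How far have the new bonds come at each transition state, and how high does each barrier stand?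

The new bonds come into view through their bond orders. The charges are IAO charges and the bond orders are of Wiberg's kind, in the IAO basis, at B3LYP-D3(BJ)/def2-SVP. C9-C6 has made 44% of its change in bond order at the transition state of the endo para path, and C4-O1 has made 38% of its change in bond order. Next, C9-C6 has made 44% of its change in bond order at the transition state of the exo para path, and C4-O1 has made 37% of its change in bond order. Turning to the meta pairing, C4-C6 has made 44% of its change in bond order at the transition state of the exo meta path, and C9-O1 has made 37% of its change in bond order. Then C4-C6 has made 45% of its change in bond order at the transition state of the endo meta path, and C9-O1 has made 37% of its change in bond order. As for the place of the saddle point along each path, the transition state is central in all four paths.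

Now the heights, all from the one common start. The level is ωB97M-V/def2-TZVP//B3LYP-D3(BJ)/def2-SVP in the gas phase, the energies are given in electronic energy and a barrier is counted from the separated molecules, unless something else is named. In rising order of the barrier in electronic energy above the separated molecules at ωB97M-V/def2-TZVP//B3LYP-D3(BJ)/def2-SVP in the gas phase: the endo para path, 17.2 kcal/mol; the exo para path, 19.9 kcal/mol; the endo meta path, 21.2 kcal/mol, and the exo meta path, 21.6 kcal/mol, about the same. The four paths span a range of 4.4 kcal/mol between the lowest and the highest value of the barrier in electronic energy above the separated molecules at ωB97M-V/def2-TZVP//B3LYP-D3(BJ)/def2-SVP in the gas phase in the series.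

Which of the two para paths has the edge? In the calculation, the endo para path is favoured over the exo para path, of the paths computed. Put as a gap, the barrier in electronic energy above the separated molecules at ωB97M-V/def2-TZVP//B3LYP-D3(BJ)/def2-SVP in the gas phase of the endo para path lies 2.7 kcal/mol below that of the exo para path. Across the two pairings, the barrier in electronic energy above the separated molecules at ωB97M-V/def2-TZVP//B3LYP-D3(BJ)/def2-SVP in the gas phase of the endo para path lies 4.0 kcal/mol below that of the endo meta path. The remaining comparison runs across both names as well: the barrier in electronic energy above the separated molecules at ωB97M-V/def2-TZVP//B3LYP-D3(BJ)/def2-SVP in the gas phase of the exo meta path lies 4.4 kcal/mol above that of the endo para path.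

Where does the charge sit at these transition states? The carbonyl group carries a charge of 0.16 e on C6 at the transition state of the endo para path and a charge of -0.44 e on O1. The next path shows a charge of 0.15 e on C6 at the transition state of the exo para path and a charge of -0.44 e on O1. Then come a charge of 0.15 e on C6 at the transition state of the exo meta path and a charge of -0.43 e on O1, and beside them a charge of 0.16 e on C6 at the transition state of the endo meta path and a charge of -0.43 e on O1. The ends of the diene carry a charge of -0.28 e on C9 at the transition state of the endo para path and a charge of -0.11 e on C4. With the pairing turned round, they carry a charge of -0.29 e on C4 at the transition state of the endo meta path and a charge of -0.12 e on C9.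

How far apart do the two sides of each path lie? The calculation has a reaction energy of -33.7 kcal/mol in electronic energy between the separate, relaxed molecules of the two sides at ωB97M-V/def2-TZVP//B3LYP-D3(BJ)/def2-SVP in the gas phase on the endo para path. Next comes a reaction energy of -33.7 kcal/mol in electronic energy between the separate, relaxed molecules of the two sides at ωB97M-V/def2-TZVP//B3LYP-D3(BJ)/def2-SVP in the gas phase on the exo para path. The meta pairing shows a reaction energy of -34.6 kcal/mol in electronic energy between the separate, relaxed molecules of the two sides at ωB97M-V/def2-TZVP//B3LYP-D3(BJ)/def2-SVP in the gas phase on the exo meta path. Beside it stands a reaction energy of -33.2 kcal/mol in electronic energy between the separate, relaxed molecules of the two sides at ωB97M-V/def2-TZVP//B3LYP-D3(BJ)/def2-SVP in the gas phase on the endo meta path. The gap between the mirror-image meta products can only come from the conformers computed.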